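Start with the groups around the reacting atoms, in the reaction as drawn: `C[N+:2](=[CH2:8])[N-:9]C(=O)C(F)(F)F.CO/[CH:1]=[CH:7]/C>>CO[C@H:1]1[CH2:8][N:2](C)[N:9](C(=O)C(F)(F)F)[C@@H:7]1C`. As drawn, from left to right, this step is a 1,3-dipolar cycloaddition of an azomethine imine to an alkene. The dipole `[CH2:8]=[N+:2](C)[N-:9]C(=O)C(F)(F)F` is a chain of three atoms, running C8, N2, N9. C8 is a plain methylene end, with two hydrogens and a double bond to N2. N2 is the middle atom; it carries the formal positive charge and a methyl group. N9 is the other end of the chain, with the formal negative charge and a trifluoroacetyl group, whose carbonyl carbon sits directly on N9 and whose three fluorines sit on the neighbouring carbon. The alkene `C/[CH:7]=[CH:1]/OC` has a trans double bond between C1 and C7. C1 carries a methoxy group, attached through its oxygen, and one hydrogen. C7 carries a methyl group and one hydrogen. Two bonds form: C8-C1 joins the methylene end to the methoxy-bearing carbon, and N9-C7 joins the acylated nitrogen to the methyl-bearing carbon. C8-N2 drops to a single bond, and C1-C7 drops to a single bond. The product `CO[C@H:1]1[CH2:8][N:2](C)[N:9](C(=O)C(F)(F)F)[C@@H:7]1C` has one new five-membered ring, made of three carbons and two neighbouring nitrogens. N2 and N9 are neutral in it, and C1 and C7 are now drawn as stereocentres. Electronic energies in the gas phase, barriers from the separated molecules; both levels on geometries from B3LYP-D3(BJ)/def2-SVP. This step's barrier is 16.7 kcal/mol at B3LYP/def2-SVP and 7.0 kcal/mol at B3LYP-D3(BJ)/def2-SVP: it moves by -9.7 kcal/mol. Eight of ten of the 339 steps of its class computed alike show a move between -10.8 kcal/mol and -8.3 kcal/mol, with a median of -9.6 kcal/mol: this step lies inside that span. Take what B3LYP/def2-SVP gives for the barrier of a next step computed alike, add the class's median, and the result estimates the B3LYP-D3(BJ)/def2-SVP barrier within an allowance of 1.3 kcal/mol: of the steps counted, eight of ten or more bear that out. If nothing is added, this step's barrier at B3LYP/def2-SVP is 9.7 kcal/mol off the one at B3LYP-D3(BJ)/def2-SVP; counting the median in, the sum is 7.1 kcal/mol, the distance 0.1 kcal/mol: within the allowance. This step belongs to the 339 steps counted. B3LYP-D3(BJ)/def2-SVP puts this step's barrier too low: on the same geometries ωB97M-V/def2-TZVP gives 14.3 kcal/mol.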